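Student: Which bonds have to be made and broken in `CCC[CH2:5][C:2](=O)[CH:9]=[N+:8]=[N-:6]>>CCC[CH2:5][CH:9]=[C:2]=O.[N:8]#[N:6]`?

Tutor: C5-C9 is the new bond on the product side, while C5-C2 and C9-N8 are gone. As drawn, from left to right, this step is a Wolff rearrangement. The left side is a single molecule, a diazo ketone. Its carbonyl carbon C2 is bonded to oxygen, to C5 and to C9. C5 is a methylene carbon at the end of a straight butyl chain. C9 bears one hydrogen and the diazo group, in which N8 has a formal positive charge and N6 a formal negative charge. The right side has two molecules. One is a ketene: C9 bears the hydrogen and the butyl chain, C2-C9 rises to a double bond, and C2 keeps its double bond to oxygen. The other is dinitrogen, uncharged, with a triple bond between N8 and N6.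

Both levels are run on one set of geometries, from B3LYP-D3(BJ)/def2-SVP; each reaction energy is taken between the separate, relaxed molecules of the two sides; the energies are electronic, in the gas phase. The reaction energy of this step is -21.2 kcal/mol at B3LYP-D3(BJ)/def2-SVP, -32.1 kcal/mol at ωB97M-V/def2-TZVP: the reaction energy shifts by -10.9 kcal/mol. Among the 110 steps counted for this class, the median shift is -11.2 kcal/mol, with eight of ten between -12.1 kcal/mol and -10.9 kcal/mol; this step, one of those counted, lies at the upper end of that span. For a further step of this class, take 11.2 kcal/mol off its reaction energy at B3LYP-D3(BJ)/def2-SVP to estimate the one at ωB97M-V/def2-TZVP; 0.9 kcal/mol is the margin (how far that span reaches from its median); such a margin covers the move from one level to the other and says nothing of the error left at the second. On this step: -21.2 kcal/mol less 11.2 kcal/mol gives -32.4 kcal/mol, against -32.1 kcal/mol at ωB97M-V/def2-TZVP, a gap of 0.3 kcal/mol, inside the margin.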